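What is the barrier of the step `CO[C:6](=O)[C@@:9]1(C)[CH:1]=[CH:2][C:8](Br)=[CH:7]1>>CO[C:6](=O)[C@H:7]1[C:9](C)=[CH:1][CH:2]=[C:8]1Br`, and from which starting point and at which level is that number meant?

The bond C6-C7 forms and the bond C6-C9 breaks, both in the same step. C6 is the carbonyl carbon of the ester group. In the reactant it is bonded to C9, the ring carbon that also bears the methyl group; in the product it is bonded to C7, the ring neighbour of C9. The ring stays five-membered, and the bromine stays on C8. Around the ring the double bonds change places: C9-C1 rises to a double bond, C2-C1 drops to a single bond, C8-C2 rises to a double bond, and C7-C8 drops to a single bond.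

As drawn, from left to right, this step is a [1,5]-sigmatropic shift of an acyl group around a cyclopentadiene ring.

Three questions stand open. How high is the saddle point that joins the two ends? From which minimum is that height counted? How far does the number move when the same structures are taken to other levels?

For the energies that come next, unless the sentence names something else, read every energy as electronic energy at ωB97M-V/def2-TZVP on geometries from B3LYP-D3(BJ)/def2-SVP in the gas phase and every barrier as measured from the reactant at its lowest located minimum. On that count, the calculation arrives at a barrier of 30.8 kcal/mol above the reactant at its lowest located minimum, in electronic energy at ωB97M-V/def2-TZVP//B3LYP-D3(BJ)/def2-SVP in the gas phase.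

The step involves one molecule, so separated partners play no part. The minimum at the reactant end of the path is a starting point of its own. From there, the saddle point stands at a barrier of 30.8 kcal/mol above the minimum at the reactant end of the path, in electronic energy at ωB97M-V/def2-TZVP//B3LYP-D3(BJ)/def2-SVP in the gas phase.

Now hold the structures fixed and change the level. Level after level on the same structures (the saddle point and the minima on both sides, from B3LYP-D3(BJ)/def2-SVP), the barrier in electronic energy above the reactant at its lowest located minimum in the gas phase reads 28.1 kcal/mol at B3LYP-D3(BJ)/def2-SVP, 28.0 kcal/mol at B3LYP/6-31G(d), 26.3 kcal/mol at PBE0-D3(BJ)/def2-SVP, 29.5 kcal/mol at ωB97X-D/def2-SVP and 30.8 kcal/mol at ωB97M-V/def2-TZVP. Three of these values can then be set against the level that produced the geometries. For the first comparison, with B3LYP-D3(BJ)/def2-SVP as the reference, B3LYP/6-31G(d)//B3LYP-D3(BJ)/def2-SVP moves the barrier, counted from the reactant at its lowest located minimum, by no more than 0.1 kcal/mol, in electronic energy in the gas phase: the two values count as about the same. For the second, with B3LYP-D3(BJ)/def2-SVP as the reference, PBE0-D3(BJ)/def2-SVP//B3LYP-D3(BJ)/def2-SVP gives a barrier, counted from the reactant at its lowest located minimum, that is 1.8 kcal/mol lower, in electronic energy in the gas phase. For the third, with B3LYP-D3(BJ)/def2-SVP as the reference, ωB97X-D/def2-SVP//B3LYP-D3(BJ)/def2-SVP gives a barrier, counted from the reactant at its lowest located minimum, that is 1.4 kcal/mol higher, in electronic energy in the gas phase.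

What remains is where the step leads: to `CO[C:6](=O)[C@H:7]1[C:9](C)=[CH:1][CH:2]=[C:8]1Br`, with the ester group on C7 and the methyl group still on C9. The step shows a -2.3 kcal/mol reaction energy between the minima at the two ends of the path, in electronic energy at ωB97M-V/def2-TZVP//B3LYP-D3(BJ)/def2-SVP in the gas phase. It also shows a -3.6 kcal/mol reaction energy between the minima at the two ends of the path, in electronic energy at B3LYP-D3(BJ)/def2-SVP in the gas phase.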